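What sits on or next to the reacting atoms of `C/[N:2]=[C:9](\C)[O:7][c:5]1cccc(Cl)c1>>C[N:2]([C:9](C)=[O:7])[c:5]1cccc(Cl)c1`?

The step drawn here, read from left to right, is a Chapman rearrangement.

The reactant is an aryl imidate. C9 carries a methyl group and is bonded to two heteroatoms: to N2 by a double bond and to O7 by a single bond. N2 carries a methyl group of its own. O7 links C9 to C5, a carbon of a benzene ring.

What does the ring hold around C5? Both ring carbons next to C5 bear hydrogen, and a chlorine stands meta to C5.

Which bonds change? C5-O7 breaks and C5-N2 forms: C5 passes from O7 to N2. C9-N2 drops to a single bond, and O7-C9 rises to a double bond.

What is the product? It is an amide. N2 bears three carbons: the methyl carbon, ring carbon C5 and carbonyl carbon C9. C9 carries its methyl group and the doubly bonded O7.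

As its zero a barrier has the reactant at its lowest located minimum; the structures are the gas-phase ones throughout, and a solvent model is laid on them in single-point calculations; the barriers told here are electronic energies, all at B3LYP-D3(BJ)/def2-SVP.

For this step a barrier of 39.7 kcal/mol in the gas phase stands beside one of 36.7 kcal/mol in a conductor-like polarizable continuum model of acetonitrile; that makes a shift of -3.0 kcal/mol.

With 151 steps of this class counted, the same change of medium shifts the barrier by -2.1 kcal/mol in the median, and by -3.5 kcal/mol to -1.1 kcal/mol in eight of ten; this step belongs to those counted and lies within that span.

If a further step of this class is in question, to get the barrier in the conductor-like model of acetonitrile, take 2.1 kcal/mol off the one in the gas phase; the margin on that is 1.4 kcal/mol (so far does the span reach from its median); the margin tells how well the one medium's barrier can stand in for the other's, nothing on the continuum model's accuracy; the margin of this class is larger than half of its median shift (1.4 kcal/mol against 2.1 kcal/mol): in eight of ten counted steps the barrier shifts the same way, by -3.5 kcal/mol at one end and -1.1 kcal/mol at the other.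

With this step's own numbers the rule reads 39.7 kcal/mol less 2.1 kcal/mol, or 37.6 kcal/mol; the calculation in the conductor-like model of acetonitrile gives 36.7 kcal/mol; the gap, 0.9 kcal/mol, lies inside the margin; the barrier in the gas phase, left as it is, lies 3.0 kcal/mol from the value computed in the conductor-like model of acetonitrile.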